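`C[C:4]1(C)[O:9][CH:8]=[C:5]1C(=O)C(F)(F)F>>C[C:4](C)=[C:5](C(=O)C(F)(F)F)[CH:8]=[O:9]`

`C[C:4]1(C)[O:9][CH:8]=[C:5]1c1c(F)c(F)c(F)c(F)c1F>>C[C:4](C)=[C:5](c1c(F)c(F)c(F)c(F)c1F)[CH:8]=[O:9]`

Each of the two reactions drawn here, read from left to right, is a four-electron ring opening of a 2H-oxete.

One group separates the two structures: C5 carries a trifluoroacetyl group in the trifluoroacetyl member, joined through its carbonyl carbon, and a pentafluorophenyl ring in the pentafluorophenyl member, joined through a ring carbon. The rest of the two drawings is identical. Each reactant holds a four-membered ring of one oxygen and three carbons. The ring runs through C4, O9, C8 and C5, with the double bond drawn between C8 and C5. C4 is the saturated ring carbon and bears two methyl groups, and C8 bears one hydrogen.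

The same bond breaks in both reactions: O9-C4 breaks, and the ring opens to a chain. In the drawn products, O9-C8 rises to a double bond, C5-C4 rises to a double bond, and C8-C5 drops to a single bond. The changed group therefore sits on C5, which is directly bonded to C4, one end of the breaking bond. The bond from C5 to the group is drawn alike on both sides of each reaction.

Each product is an open-chain aldehyde, with C8 as the aldehyde carbon and O9 as its oxygen. C5 carries that aldehyde group and the varied group, and it is double-bonded to C4, which keeps its two methyl groups. The trifluoroacetyl member's product is also a ketone, and the pentafluorophenyl member's product carries the fluorinated ring.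

One set of geometries, from B3LYP-D3(BJ)/def2-SVP, serves both levels; both members' barriers are counted from the reactant at its lowest located minimum; the barriers are told in electronic energy, in the gas phase; a gap is called only where it is larger than 1.0 kcal/mol. At B3LYP/def2-SVP the calculation gives 20.0 kcal/mol for the trifluoroacetyl member and 25.0 kcal/mol for the pentafluorophenyl member; the trifluoroacetyl member's is the lower by 5.0 kcal/mol. At B3LYP-D3(BJ)/def2-SVP the barrier is 18.9 kcal/mol for the trifluoroacetyl member and 23.9 kcal/mol for the pentafluorophenyl member; the gap is 5.0 kcal/mol, and the lower barrier is the trifluoroacetyl member's. With the change of level the trifluoroacetyl member's barrier moves by -1.1 kcal/mol and the pentafluorophenyl member's by -1.1 kcal/mol: taken as the pentafluorophenyl member's barrier less the trifluoroacetyl member's, the gap is +5.0 kcal/mol before the change and after, no move to the tenth. With 368 pairs of 264 reactions of this class counted, a single barrier moves by a median of 0.5 kcal/mol, the gap of a pair by a median of 0.2 kcal/mol, signs left aside; eight of ten gaps keep within 0.4 kcal/mol; among the 294 pairs with a called gap at B3LYP/def2-SVP the order is the same at B3LYP-D3(BJ)/def2-SVP for 290, the other way round for none and too close to call for 4; this pair is among those counted. For a further pair of this class, the estimate of the gap at B3LYP-D3(BJ)/def2-SVP is the gap at B3LYP/def2-SVP, to within 0.4 kcal/mol in eight cases of ten; a single barrier is another matter: its median move, 0.5 kcal/mol, is at least twice the gap's, 0.2 kcal/mol; how true either level is lies outside these numbers. This pair's gap moves by 0.0 kcal/mol, within the 0.4 kcal/mol that eight of ten keep; the pair's order holds: the trifluoroacetyl member has the lower barrier at B3LYP/def2-SVP and at B3LYP-D3(BJ)/def2-SVP.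

How often such an estimate holds was counted on some computed cases of the class; for further cases it may hold less often.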